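`Fc1ccccc1[C:5]#[N+:6][S-:2].c1coc([CH:1]=[CH2:9])n1>>Fc1ccccc1[C:5]1=[N:6][S:2][C@@H:1](c2ncco2)[CH2:9]1`

`Fc1ccccc1[C:5]#[N+:6][S-:2].C[CH:1]=[CH2:9]>>C[C@H:1]1[S:2][N:6]=[C:5](c2ccccc2F)[CH2:9]1`

The pair shown is made of two reactions of a single class: from left to right as drawn, a 1,3-dipolar cycloaddition of a nitrile sulfide to an alkene each time.

One group is swapped between the two drawings: C1 of the alkene carries an oxazol-2-yl ring in the oxazol-2-yl member and a methyl group in the methyl member. The rest of the left-hand side is common to both. The nitrile sulfide is a three-atom chain of C5, N6 and S2, with a triple bond between C5 and N6, a formal plus charge on N6 and a formal minus charge on S2. C5 also carries a benzene ring with a fluorine next to the point of attachment. Beside it stands the alkene, with a double bond between C1 and C9, and C9 is a methylene end.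

On the right-hand side each member has one product, a five-membered ring made of C5, N6, S2, C1 and C9, and the formal charges are gone. Two bonds form, C5-C9 and S2-C1, and these close the ring. Neither member breaks a bond outright. C5-N6, a triple bond on the left, is a double bond on the right, and C9-C1 drops to a single bond.

The changed group is bonded directly to C1, an atom whose bonds change. On the left, C1 is the alkene carbon that bears it. On the right, C1 is a ring carbon bonded to S2 and C9, and the group is its substituent. In the oxazol-2-yl member, C1 is attached to the ring carbon lying between the ring oxygen and the ring nitrogen, so those two atoms stand two bonds from C1. The methyl member has a plain carbon there, with three hydrogens.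

Gas phase and electronic energy are common to the four reaction energies; two reaction energies within 1.0 kcal/mol of each other are too close to call; otherwise the more negative one is named as the lower; the structures of reactants and products were optimised once, at B3LYP-D3(BJ)/def2-SVP, and both levels use them; for both members the reaction energy is taken between the separate, relaxed molecules of the two sides, right-hand side less left-hand side.

The oxazol-2-yl member's reaction energy at B3LYP-D3(BJ)/def2-SVP amounts to -42.2 kcal/mol, the methyl member's to -45.8 kcal/mol; the two differ by 3.6 kcal/mol, with the methyl member the lower.

Taken at B3LYP-D3(BJ)/def2-TZVP, the reaction energy is -38.4 kcal/mol in the oxazol-2-yl member's case and -41.9 kcal/mol in the methyl member's; the difference comes to 3.5 kcal/mol, and the lower value belongs to the methyl member.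

Subtracting the oxazol-2-yl member's reaction energy from the methyl member's gives the energy of a formal exchange: the methyl member's reaction forwards, the oxazol-2-yl member's backwards.

From B3LYP-D3(BJ)/def2-SVP to B3LYP-D3(BJ)/def2-TZVP, +3.8 kcal/mol is the shift of the oxazol-2-yl member's reaction energy and +3.9 kcal/mol that of the methyl member's; that takes the difference from -3.6 kcal/mol to -3.5 kcal/mol: a change of 0.1 kcal/mol.

For this class the count runs over 1,131 pairs, which draw on 621 reactions: this change of level shifts a reaction energy by 3.6 kcal/mol and the difference within a pair by 0.5 kcal/mol, median sizes; in eight pairs out of ten the difference changes by at most 1.1 kcal/mol; a lower member can be named at B3LYP-D3(BJ)/def2-SVP in 879 pairs: at B3LYP-D3(BJ)/def2-TZVP the same member is lower in 820, the other in none, and the call is too close in 59; that count includes this pair.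

If the pair is a new one of this class, take the difference at B3LYP-D3(BJ)/def2-TZVP to be its value at B3LYP-D3(BJ)/def2-SVP: within 1.1 kcal/mol of that value eight times out of ten; of the 879 ranked pairs the ranking survives in 820; one reaction energy alone shifts by 3.6 kcal/mol in the median, at least double the 0.5 kcal/mol of a difference; the counts compare one setting with the other and give no verdict on either level.

This pair: a change of 0.1 kcal/mol in the difference, within the 1.1 kcal/mol that covers eight pairs in ten; the methyl member stays the lower member, at B3LYP-D3(BJ)/def2-SVP and at B3LYP-D3(BJ)/def2-TZVP.

How often such an estimate holds was counted on some computed cases of the class; for further cases it may hold less often.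

With the geometries unchanged, a better level, ωB97M-V/def2-TZVP, gives reaction energies of -51.1 kcal/mol for the oxazol-2-yl member and -53.3 kcal/mol for the methyl member.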